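Straight off the drawing, `[H]/[N:7]=[CH:9]/C.[H]/N=[C:2](\C)[OH:8]>>[H]/N=[C:2](\C)[NH:7][CH:9](C)[OH:8]`: C9 carries a methyl group and a hydrogen, C2 carries a methyl group, an imino group and the hydroxyl oxygen O8, and N7 carries one hydrogen. The class of this step gathers steps that start from two molecules, drawn from a public data set and recomputed alike, in each of which, as here, a carbon-nitrogen bond forms, a carbon-oxygen bond forms, a carbon-oxygen bond breaks and a carbon-nitrogen double bond becomes a single bond. For the class it counts which bonds change and which of them share an atom, nothing else in the molecules; no member has more than 10 non-hydrogen atoms.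

The molecule holding C9, `[H]/[N:7]=[CH:9]/C`, is an imine, with N7 double-bonded to C9. The molecule holding C2, `[H]/N=[C:2](\C)[OH:8]`, is an imidic acid, where the imino group and the hydroxyl group share one carbon. Both are open-chain and uncharged as drawn. Four heavy atoms react, two from each molecule. C2-N7 forms, O8-C9 forms, C2-O8 breaks, and C9-N7 drops to a single bond. At the saddle point the reacting atoms form a ring of four atoms, C2, N7, C9 and O8. In the product, `[H]/N=[C:2](\C)[NH:7][CH:9](C)[OH:8]`, C2 now bears N7 in place of O8, which makes that end an amidine. C9 now bears the hydroxyl oxygen O8 and N7 on one carbon, which makes that end a hemiaminal. N7 is the new link between the two former molecules, singly bonded to C2 and to C9.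

Counted from the separated molecules: electronic energies, gas phase, geometries from B3LYP-D3(BJ)/def2-SVP throughout. Between B3LYP-D3(BJ)/def2-SVP and ωB97M-V/def2-TZVP this step's barrier moves by +2.7 kcal/mol: from 55.2 kcal/mol to 57.9 kcal/mol. Among the 70 steps of its class computed alike the median move is +4.3 kcal/mol; between +2.3 kcal/mol and +7.9 kcal/mol lie eight of ten: this step lies inside that span. For a next step computed alike expect the barrier at ωB97M-V/def2-TZVP within 3.6 kcal/mol of its barrier at B3LYP-D3(BJ)/def2-SVP plus the class's median: eight of ten or more of the counted steps lay inside. 2.7 kcal/mol is this step's miss with nothing added, 1.6 kcal/mol its miss with the median added (55.2 kcal/mol gives 59.5 kcal/mol, against 57.9 kcal/mol at ωB97M-V/def2-TZVP); the second is within the allowance. This step is itself among the 70 steps counted.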